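`C=[C:6]1C[C@@:5]1(O)/[CH:9]=[NH+:1]\[CH-:7]C`

You start from what the drawing puts at the reacting atoms: a hydroxyl group on C5, a doubly bonded methylene end on C6 and a methyl group on C7, all in the reaction as drawn: `C=[C:6]1C[C@@:5]1(O)/[CH:9]=[NH+:1]\[CH-:7]C>>C=[C:6]1C[C:5](O)=[CH:9][NH:1][CH:7]1C`. The bonds that change in this step: a carbon-carbon bond forms, a carbon-carbon bond breaks, a carbon-carbon single bond becomes a double bond and a carbon-nitrogen double bond becomes a single bond; the members of its class, steps that start from one molecule, drawn from a public data set and recomputed here, share this pattern. In the steps of one class the same bonds change and the same ones share an atom; the members have at most 9 non-hydrogen atoms. What is the reactant? It is one molecule built on a three-membered carbon ring of C5, C6 and a ring methylene carbon. What hangs on that ring? C5 carries C9, which bears a hydrogen and has a double bond to N1. N1 bears a hydrogen and the formal positive charge, and it is joined to C7, which bears a hydrogen and the formal negative charge. The two formal charges therefore stand on neighbouring atoms. Which bonds change? The new bond C7-C6 forms, C5-C6 breaks and opens the three-membered ring, and C5-C9 rises to a double bond. What is new in the product? It is a neutral six-membered ring with N1 in it. The hydroxyl group now stands on a doubly bonded carbon, and N1, uncharged, has single bonds to C9 and C7. Both barriers are electronic energies in the gas phase, counted from the minimum at the reactant end of the path, on geometries from B3LYP-D3(BJ)/def2-SVP. At B3LYP/def2-SVP this step's barrier is 18.5 kcal/mol, at B3LYP-D3(BJ)/def2-SVP 17.0 kcal/mol: a move by -1.5 kcal/mol. Eight of ten of the 38 steps of its class computed alike show a move between -2.1 kcal/mol and -0.4 kcal/mol, with a median of -1.3 kcal/mol: this step lies inside that span. Take the barrier at B3LYP/def2-SVP of a next step computed alike and add the median of its class; the barrier at B3LYP-D3(BJ)/def2-SVP should lie within 0.9 kcal/mol of that: the sum lay that near in eight of ten or more of the steps counted. Taken as it is, this step's barrier at B3LYP/def2-SVP misses the one at B3LYP-D3(BJ)/def2-SVP by 1.5 kcal/mol; the class's median added gives a sum of 17.2 kcal/mol, 0.2 kcal/mol away: within the allowance. The 38 steps counted include this step.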